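In `C[c:11]1[n:7][n:10][cH:3][n:2][n:8]1.O=C(C(F)(F)F)[CH:6]=[CH2:4]>>C[C@:11]12[N:7]=[N:10][C@H:3]([N:2]=[N:8]1)[C@H:6](C(=O)C(F)(F)F)[CH2:4]2`, start on the left, with the ring. Which groups sit on its carbons? C11 carries a methyl group and C3 carries a hydrogen. The other ring atoms, N7, N10, N2 and N8, are nitrogens with no substituent, and two of them lie between C11 and C3 on each way round: N7 and N10 on one side, N8 and N2 on the other. So you have a six-membered ring of four nitrogens and two carbons. Now the alkene. What sits on its two carbons? C6 carries a carbonyl group whose other substituent is a trifluoromethyl group, and C4 is a bare methylene end. The carbonyl carbon and its trifluoromethyl group stay as they are on the right of the arrow.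

Which atoms join? You can read that off the product. C11 is now bonded to C4 and C3 is now bonded to C6, so the methyl-bearing carbon takes the methylene end and the hydrogen-bearing carbon takes the carbon with the carbonyl group. C11-C4 forms. C3-C6 forms. No atom leaves: all four nitrogens are still in the product. What happens to the other bonds at these atoms? C4-C6 drops to a single bond. In the ring, C11-N7, C11-N8, N10-C3 and N2-C3 each drop to a single bond, and N7-N10 and N8-N2 each rise to a double bond. And what do you have at the end? You have a bicyclic product in which C11 and C3 are linked by three bridges of two atoms each: N7 and N10, N8 and N2, C4 and C6. C11 keeps its methyl group, C3 keeps its hydrogen and C6 keeps its carbonyl group.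

Energies are electronic, at B3LYP-D3(BJ)/def2-SVP; the barrier is counted from the complex of the two partners; each number in a solvent rests on single points at the gas-phase geometries and is set against the gas phase; 0.5 kcal/mol or less counts as about the same. The calculation gives this step a barrier of 16.1 kcal/mol in the gas phase. In acetonitrile the conductor-like model lowers the barrier by 0.4 kcal/mol and SMD raises it by 0.5 kcal/mol: both count as about the same as in the gas phase. In toluene the conductor-like model lowers the barrier by 0.1 kcal/mol and SMD raises it by 1.5 kcal/mol: the first counts as about the same as in the gas phase. Between the two solvents in the conductor-like model the barrier differs by 0.3 kcal/mol, which counts as about the same. Charges are IAO charges. The labelled atoms are the ring atoms C11, N7, N10, C3, N2 and N8 and the alkene carbons C4 and C6, and the bonds changing at them are C11-C4 and C3-C6, which form, C4-C6 and the ring bonds C11-N7, C11-N8, N10-C3 and N2-C3, which drop to single bonds, and N7-N10 and N8-N2, which rise to double bonds. Signs aside, the labelled atoms bear about as much charge at the transition state as at the reactant end of the path. In every 100 steps computed alike whose labelled atoms bear about as much charge, signs aside, at the transition state, acetonitrile in the conductor-like model lowers the barrier in 48, raises it in 17 and leaves it about the same in 35: this step belongs to the 35 with about the same barrier; in SMD acetonitrile leaves this step's barrier about the same.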